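Start with the groups on the reacting atoms, which can be read straight off the drawing: `[CH:2]#[N+:9][CH2-:7].C[C:8](C)=[CH:4]C=O>>C[C:8]1(C)[CH2:7][N:9]=[CH:2][C@H:4]1C=O`. The step drawn here, read from left to right, is a 1,3-dipolar cycloaddition of a nitrile ylide to an alkene.

The ylide, `[CH:2]#[N+:9][CH2-:7]`, is a chain of three heavy atoms with nothing on it but hydrogen. C2 at one end has one hydrogen, C7 at the other end has two, and N9 sits between them with none. C2 is joined to N9 by a triple bond, and the drawing puts a positive formal charge on N9 and a negative formal charge on C7. The alkene, `C[C:8](C)=[CH:4]C=O`, has two different ends. C8 bears two methyl groups and no hydrogen. C4 bears one hydrogen and an aldehyde group, and that group is drawn unchanged on both sides of the arrow. Neither partner contains a ring as drawn.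

Two bonds form between the partners. C2-C4 forms, joining the end of the ylide with one hydrogen to the alkene carbon that holds the aldehyde group. C7-C8 forms, joining the methylene end of the ylide to the alkene carbon with the two methyl groups. In the same step, C4-C8 drops to a single bond. In the transition state, the aldehyde's carbonyl group is s-cis to the reacting C4-C8 double bond.

The product, `C[C:8]1(C)[CH2:7][N:9]=[CH:2][C@H:4]1C=O`, is a new five-membered ring made of C2, N9, C7, C8 and C4, and it carries no formal charge. Its one nitrogen has a double bond to C2, which keeps its hydrogen. C8 is now a ring carbon bearing both methyl groups, and C4 is a stereocentre bearing its hydrogen and the aldehyde group.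

Counted from the separated molecules; in this class two molecules meet at the saddle point; all at B3LYP-D3(BJ)/def2-SVP, geometries and harmonic frequencies too, as ideal gases at 298.15 K and 1 atm each. The Gibbs free energy of activation is the electronic barrier plus the changes in zero-point energy and thermal enthalpy, plus the entropy term, which is minus the temperature times the change in entropy. In electronic energy 3.3 kcal/mol, in free energy 17.6 kcal/mol: this reaction's correction comes to +14.3 kcal/mol. By itself the entropy term is +13.3 kcal/mol: two molecules that moved freely are one unit at the saddle point, and that motion is now vibration. Over 104 counted reactions of the class: a median of +13.2 kcal/mol, +12.6 kcal/mol to +13.8 kcal/mol for four in five; here it lies over that range. Adding 13.2 kcal/mol to the electronic barrier of each of these reactions gave the one in free energy to within 0.6 kcal/mol in at least four cases in five: the margin to keep. Here: 3.3 kcal/mol plus 13.2 kcal/mol makes 16.5 kcal/mol, against 17.6 kcal/mol computed: 1.1 kcal/mol apart, outside the margin.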